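The bonds to be made and broken carry their atom labels in the reaction as drawn, `FC(F)(F)C(F)(F)[CH:9]=[CH2:7].FC(F)(F)[C:8](=[O:6])[O:2][OH:1]>>FC(F)(F)C(F)(F)[C@@H:9]1[CH2:7][O:1]1.FC(F)(F)[C:8]([OH:6])=[O:2]`. As drawn, from left to right, this step is an epoxidation of an alkene by a peracid (the Prilezhaev reaction). The alkene is `[CH2:7]=[CH:9]C(F)(F)C(F)(F)F`, with its carbon-carbon double bond between C7 and C9 at the end of the chain. C7 is a methylene end and bears two hydrogens. C9 bears one hydrogen and a pentafluoroethyl group. The peracid is `[O:6]=[C:8]([O:2][OH:1])C(F)(F)F`, and its reacting atoms lie in a chain from C8 through O2 and O1 to H1. C8 bears a trifluoromethyl group, carries O6 as its carbonyl oxygen and is singly bonded to O2. O2 is joined to O1 by the peroxide bond, and O1 bears H1. All the molecules in the scheme are drawn neutral, and neither fluorinated group has a bond among those that change.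

Three bonds form: C7-O1, C9-O1 and H1-O6. Two bonds break: O1-H1 and O1-O2. O1 thus loses both bonds that it holds in the peracid and gains two new ones, one to each alkene carbon. Three further bonds change their order in the same step. C7-C9 drops to a single bond. C8-O6 also drops to a single bond. O2-C8 rises to a double bond.

New on the product side is the three-membered ring of `FC(F)(F)C(F)(F)[C@@H:9]1[CH2:7][O:1]1`, made of C7, C9 and O1. In it, C7 bears two hydrogens and C9 bears one hydrogen and the pentafluoroethyl group. Beside it stands the carboxylic acid `[O:2]=[C:8]([OH:6])C(F)(F)F`, with O2 as its carbonyl oxygen and the former H1 on O6. In this class two molecules meet at the saddle point; level, geometries and harmonic frequencies: B3LYP-D3(BJ)/def2-SVP; ideal gases, 298.15 K, 1 atm each; barriers count from the separated molecules. Added here are the changes in zero-point energy and thermal enthalpy and the entropy term, which is minus the temperature times the change in entropy. 13.4 kcal/mol in electronic energy, 23.9 kcal/mol in free energy: a correction of +10.5 kcal/mol. The entropy term alone comes to +10.9 kcal/mol: at the saddle point two molecules move as one unit, and free motion has turned into vibration. In the 177 reactions counted for this class the median correction is +10.8 kcal/mol, four in five from +10.2 kcal/mol to +11.8 kcal/mol; here it lies inside that range. A margin of 1.0 kcal/mol around the electronic barrier plus 10.8 kcal/mol took in at least four in five of these reactions: keep it for a further reaction. For this reaction the sum is 24.2 kcal/mol, the computed barrier 23.9 kcal/mol: a gap of 0.3 kcal/mol, inside the margin.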